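`[CH:7]#[N+:2][O-:1].C[C:6]1=[CH:3]CCCC1=O`

Look at the ring in which everything happens: five atoms, O1, N2, C7, C6 and C3. Three of them come from `[CH:7]#[N+:2][O-:1]`, where C7 carries a hydrogen, N2 has the formal positive charge and O1 the formal negative one. The other two come from `C[C:6]1=[CH:3]CCCC1=O`, a six-membered ring ketone. There C6 bears the methyl group and sits next to the carbonyl carbon, and C3 is its partner in the double bond.

What has to happen to reach `C[C@:6]12C(=O)CCC[C@H:3]1[O:1][N:2]=[CH:7]2`? Read it off the drawings. C7-C6 forms, and O1-C3 forms. C7-N2 drops to a double bond, and C6-C3 drops to a single bond. The product is bicyclic, with C6 and C3 shared between the old ring and the new one.

That leaves you with three questions. Where on the path does the transition state lie? How high is it? And how far has each of the two new bonds come at the points where we stop to look?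

Two conventions before we set off. For the bonds, by bond order is meant the Wiberg bond order in the IAO basis. For the heights, energies are given in electronic energy at B3LYP-D3(BJ)/def2-SVP in the gas phase, unless something else is named, and a barrier is counted from the complex of the two partners.

Now walk along the path from the reactant end, and make your opening stop on the climb. Keep your eye on the two gaps, from C7 to C6 and from O1 to C3. 26% into the stretch of the path in which the bonds change, the electronic energy at B3LYP-D3(BJ)/def2-SVP in the gas phase stands at 16.3 kcal/mol above the complex of the two partners; C7-C6 is 2.28 Å long (bond order 0.21), O1-C3 is 2.35 Å long (0.18).

Is the top close by? On the location, the transition state lies at 33% of the stretch of the path in which the bonds change. And how does that count against the bond changes themselves? Here judged by how far the bond changes have come, the transition state is early.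

How high is that top? The optimised saddle point stands for a 16.7 kcal/mol barrier in electronic energy above the complex of the two partners at B3LYP-D3(BJ)/def2-SVP in the gas phase. A single-point energy on the same geometry yields an 18.9 kcal/mol barrier in electronic energy above the complex of the two partners at ωB97M-V/def2-TZVP//B3LYP-D3(BJ)/def2-SVP in the gas phase.

Does anything interrupt the way down on the other side, a resting place between the two closures? According to the computed profile, the path has a single stage.

You will want to know where each new bond passes its midpoint. For the carbon-carbon link, C7-C6 reaches half of its change at 47% of the stretch of the path in which the bonds change. For the link to oxygen, O1-C3 reaches half of its change at 54% of that stretch.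

What remains is the product end. Look once again at the same two distances, which now belong to the closed five-membered ring, and at the energy beside them. 100% into the stretch of the path in which the bonds change, the electronic energy at B3LYP-D3(BJ)/def2-SVP in the gas phase stands at 24.5 kcal/mol below the complex of the two partners; C7-C6 is 1.54 Å long (bond order 0.94), O1-C3 is 1.60 Å long (0.84).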